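How far along its path does the saddle point of the step below lie, how does that position go with the reaction energy, and does this step go with its class?

At the reactant end of the path, before any bond has started to change, stands the left side of this reaction: `CC(C)[C:4]1=[C:6](C)[CH2:7][S:2](=O)(=O)[CH2:9]1>>CC(C)[C:4]([C:6](C)=[CH2:7])=[CH2:9].O=[S:2]=O`. The step drawn here, read from left to right, is a cheletropic loss of sulfur dioxide from a 3-sulfolene to a diene.

The reactant, `C[C:6]1=[C:4](C(C)C)[CH2:9][S:2](=O)(=O)[CH2:7]1`, is a single molecule with one five-membered ring of four carbon atoms and one sulfur atom. Read round the ring from the sulfur, the atoms run S2, C7, C6, C4, C9 and return to S2. S2 bears two oxygen atoms, each joined to it by a double bond, and its two ring neighbours are C7 and C9. These are both methylene carbons, with two hydrogen atoms apiece and no further group. The one carbon-carbon double bond of the ring is C4-C6. C4 carries an isopropyl group, and C6 carries a methyl group. Each of these two ring carbons is the neighbour of one methylene carbon: C4 of C9, C6 of C7. So the two sulfur-carbon bonds of the ring differ as drawn: C9-S2 has the carbon with the isopropyl group one atom away, and C7-S2 has the carbon with the methyl group one atom away.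

Now the changes, read off the two ends of the reaction. C9-S2 breaks and C7-S2 breaks, in the same step, and the ring is gone. S2 leaves with both its oxygen atoms as sulfur dioxide, `O=S=O`. The carbons C9, C4, C6 and C7 remain as an open chain, joined in that order. C9-C4 rises to a double bond. C6-C7 rises to a double bond. C4-C6 drops to a single bond. Every carbon-carbon connection of that chain is already present in the reactant, so no new link between carbon atoms arises. The isopropyl group stays on C4 and the methyl group stays on C6, and C7 and C9 become the two methylene ends of the diene `C=C(C)C(=C)C(C)C`. The product end of the path holds two separate molecules, this diene and sulfur dioxide.

Counted from the minimum at the reactant end of the path, the energies are electronic, at B3LYP-D3(BJ)/def2-SVP in the gas phase; how far a bond has come is measured by the share made of its change in Wiberg bond order from end to end of the path. The step has a barrier of 21.3 kcal/mol and a reaction energy of +2.9 kcal/mol. The saddle point has C9-S2 at 2.37 Å (bond order 0.32) and C7-S2 at 2.26 Å (bond order 0.37). At the saddle point the two breaking bonds have come 57% of their way on the mean; its class, 408 steps computed alike, has a median of 54%, with eight of ten from 50% to 58%: this step lies at the upper edge of that span, within a point of its end. Cut in two at their median reaction energy, +1.1 kcal/mol, these steps stand so: the half with the lower reaction energies has its saddle points at a median of 54%, the other half at 55%: within a point of each other: in this class the two halves do not part; this step is of the half with the higher reaction energies. Its class beside two others computed alike, in the order of their median reaction energies; each gives that median and the median of how far the bonds have come at the saddle points: a Diels-Alder reaction, 3,848 steps: -34.9 kcal/mol, 35%; a 1,3-dipolar cycloaddition of an azide to an alkene, 434 steps: -21.0 kcal/mol, 35%; this step's class, 408 steps: +1.1 kcal/mol, 54%. Eight of ten or more of the steps of this step's class keep within 4 points of its median; allow for as much on a next step of the class. The def2-SVP basis is too small for the bonds of oxidised sulfur. On the same geometries the more reliable ωB97M-V/def2-TZVP gives this step a barrier of 35.8 kcal/mol. For steps of this kind ωB97M-V/def2-TZVP puts the reaction energy about 13 kcal/mol higher than B3LYP-D3(BJ)/def2-SVP does, which would make it about +16 kcal/mol for this step. At ωB97M-V/def2-TZVP the median reaction energy for this step's class would be about +14 kcal/mol in place of +1.1 kcal/mol.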